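On seeing `FC(F)(F)[C:3]([CH2:8][O:9][CH:7]=[CH2:5])=[CH2:2]` beside `FC(F)(F)[C:3](=[CH2:8])[CH2:2][CH2:5][CH:7]=[O:9]`, the forecaster thought of a shift in which six atoms pass their electrons around a closed loop. The drawn structures give the frame for that thought. The atoms C2, C3, C8, O9, C7 and C5 follow one another in the chain of the reactant, with C2 and C5 as its two open methylene ends. C5-C2 forms and O9-C8 breaks. The vinyl ether end becomes an aldehyde as C5-C7 drops to a single bond and C7-O9 rises to a double bond, and the double bond of the allyl part moves over to the other side of C3. The trifluoromethyl group stands on C3, an atom that takes part in neither the new bond nor the lost one.

The forecaster reasoned that the electrons would travel around the loop without any great separation of charge. It reasoned that a group on the middle carbon of the allyl part should do little for either end of that part, so that the barrier should stay near that of the parent ether or move slightly upward. The forecaster argued that the boat arrangement would cost more than a chair, and it expected the barrier to be raised by that. For the geometry, the forecaster pictured an open six-membered array, and it expected the distance between the two carbon ends to be clearly the longer of the two changing distances. The boat was thought to be somewhat more open than a chair would be. Both changing bonds were expected to stand about midway in bond order, so the forecaster concluded that the transition state would be central.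

The geometry comes first. In the optimised structures, the reacting atoms form a ring of six atoms in the boat shape at the saddle point, and the path has a single stage. The carbon-carbon contact is found as C5-C2 measuring 2.31 Å at the transition state, on its way to C5-C2 measuring 1.54 Å at the product end of the path. The blind forecast of 2.30 Å for C5-C2 at the transition state came out 0.01 Å too short, which counts as a hit. The ether bond starts as O9-C8 measuring 1.41 Å at the reactant end of the path and appears at the saddle point as O9-C8 measuring 1.87 Å at the transition state. On this second distance, the forecast of 1.95 Å for O9-C8 came out 0.08 Å too long, which counts as a hit.

The height of the saddle point is the next question, and it needs a convention: what follows is electronic energy at ωB97M-V/def2-TZVP on geometries from B3LYP-D3(BJ)/def2-SVP in the gas phase wherever nothing else is named, with each barrier counted from the reactant at its lowest located minimum. Several functionals were applied to the same geometries, and with the saddle point and the minima on both sides kept as optimised at B3LYP-D3(BJ)/def2-SVP, the barrier in electronic energy above the reactant at its lowest located minimum in the gas phase comes to 31.1 kcal/mol at B3LYP-D3(BJ)/def2-SVP, 36.5 kcal/mol at M06-2X/6-31G(d), 32.8 kcal/mol at PBE0-D3(BJ)/def2-TZVP, 35.7 kcal/mol at ωB97X-D/6-311+G(d,p) and 36.2 kcal/mol at ωB97M-V/def2-TZVP. A continuum environment has its own effect on this quantity: going from the gas phase to the SMD (solvation model based on density) continuum model of toluene at B3LYP-D3(BJ)/def2-SVP, in electronic energy, lowers the barrier, counted from the reactant at its lowest located minimum, by 1.5 kcal/mol, and going from the gas phase to the SMD (solvation model based on density) continuum model of acetonitrile at B3LYP-D3(BJ)/def2-SVP, in electronic energy, lowers the barrier, counted from the reactant at its lowest located minimum, by 2.4 kcal/mol. The other side of the profile is described by a -18.0 kcal/mol reaction energy in electronic energy between the separate, relaxed molecules of the two sides at ωB97M-V/def2-TZVP//B3LYP-D3(BJ)/def2-SVP in the gas phase. The reference value for the climb itself is a barrier of 36.2 kcal/mol in electronic energy above the reactant at its lowest located minimum at ωB97M-V/def2-TZVP//B3LYP-D3(BJ)/def2-SVP in the gas phase. The blind forecast of 35.0 kcal/mol for the barrier in electronic energy above the reactant at its lowest located minimum at ωB97M-V/def2-TZVP//B3LYP-D3(BJ)/def2-SVP in the gas phase came out 1.2 kcal/mol too low, which counts as a hit.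

What remains is how far the ring has reorganised at the saddle point. For this purpose, bond orders are Wiberg bond orders in the IAO basis and charges are IAO charges, at B3LYP-D3(BJ)/def2-SVP. The analysis of the saddle point shows C5-C2 with a bond order of 0.35 at the transition state and O9-C8 with a bond order of 0.46. The four remaining bonds of the ring come next: C7-O9 with a bond order of 1.40, C8-C3 with a bond order of 1.34 and C5-C7 with a bond order of 1.49 are joined by C3-C2 with a bond order of 1.48. Expressed as progress, C5-C2 has made 35% of its change in bond order, whereas O9-C8 has made 51% of its change in bond order. The computed summary is that on average the two forming and breaking bonds stand at 43% of their change in bond order. As to the place of the saddle point along the path, the blind forecast that the transition state would be central holds: this is a central transition state.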